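Seeing the structures, the forecaster thought at once of the two unequal ends of the carbonyl group in the aldehyde. The step is drawn as `CC[C:2]([C:7](C)=[CH2:5])=[CH2:3].FC(F)C[CH:1]=[O:4]>>CC[C:2]1=[C:7](C)[CH2:5][C@H:1](CC(F)F)[O:4][CH2:3]1`. The step drawn here, read from left to right, is a hetero-Diels-Alder reaction of a diene with a heterodienophile. Partner A is `[CH2:5]=[C:7](C)[C:2](=[CH2:3])CC`, which bears C2, C3, C5 and C7, and partner B is `[O:4]=[CH:1]CC(F)F`, which bears C1 and O4. Read from the drawing, C2 carries an ethyl group, C7 a methyl group and C1 a difluoroethyl chain. Two bonds form, C5-C1 and C3-O4, and a six-membered ring closes. C7-C2 rises to a double bond, while C5-C7, C2-C3 and C1-O4 each drop to a single bond.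

The forecaster reasoned that C1 would be the electrophilic end of the carbonyl group. It reasoned that O4 would be a poor acceptor of a nucleophilic carbon because of its lone pairs. So the forecaster expected two bonds forming at once but unevenly, with the carbon-carbon distance the shorter at the transition state and the carbon-oxygen distance still long. The forecaster expected a transition state central along the path. The forecaster argued that the alkyl groups on C2 and C7 would lower the barrier a little. The difluoromethyl group should make the aldehyde somewhat more electrophilic, which would be a small help as well. The forecaster thought that nothing would activate the aldehyde strongly. It reasoned that the strong carbonyl pi bond would make the addition intrinsically hard. It expected the joining of two molecules to add an entropy cost to the free energy. From these terms the forecaster inferred a figure for the free-energy barrier.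

The calculation can now be taken item by item, beginning with the geometry of the saddle point. The optimised structure has C5-C1 measuring 2.00 Å at the transition state. The forecast of 2.02 Å for C5-C1 was 0.02 Å too long, which counts as a hit. On the oxygen side the same structure has C3-O4 measuring 2.11 Å. The forecast of 2.32 Å for C3-O4 was 0.21 Å too long. Once the ring is closed, the two new bonds show C5-C1 measuring 1.53 Å at the product end of the path and C3-O4 measuring 1.42 Å.

Distances alone leave the electronic side of the question open, and two further measures apply here: charges are IAO charges and bond orders are Wiberg bond orders in the IAO basis, at B3LYP-D3(BJ)/def2-SVP. How far have the two new bonds come? The forming pair shows a C5-C1 bond order of 0.49 at the transition state and a C3-O4 bond order of 0.31. C5-C1 has covered 49% of the way to its product bond order, and C3-O4 has covered 32% of the way to its product bond order. On average the two forming bonds stand at 41% of their change in bond order, and the calculation assigns a synchronicity of 0.79 at the transition state. The blind forecast that the transition state would be central holds: this is a central transition state. At the transition state, C3-O4 is less advanced than C5-C1. Of the path as a whole, the calculation reports that the path has a single stage.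

The bonds of the original framework belong to the same snapshot. Within the diene chain the structure has a C7-C2 bond order of 1.33 at the transition state and a C5-C7 bond order of 1.38, beside a C2-C3 bond order of 1.50. The carbonyl group shows a C1-O4 bond order of 1.44.

Charge also passes between the molecules: partner A has given up 0.24 e of charge at the transition state, and partner B has taken up 0.24 e of charge at the transition state. At the diene termini the path runs from a charge of -0.31 e on C3 at the reactant end of the path to a charge of -0.15 e on C3 at the transition state. The other terminus runs from a charge of -0.31 e on C5 at the reactant end of the path to a charge of -0.29 e on C5 at the transition state. In the carbonyl group the oxygen runs from a charge of -0.37 e on O4 at the reactant end of the path to a charge of -0.47 e on O4 at the transition state. Its carbon runs from a charge of 0.28 e on C1 at the reactant end of the path to a charge of 0.17 e on C1 at the transition state.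

Energies come last in this discussion. Unless something else is named, barriers are counted from the separated molecules and given in free energy (low modes after Grimme, 1 M), in the gas phase, at ωB97M-V/def2-TZVP//B3LYP-D3(BJ)/def2-SVP. The frontier orbitals of the separate molecules include the HOMO of partner A at -6.4 eV at B3LYP-D3(BJ)/def2-SVP and the LUMO of partner B at -1.2 eV at B3LYP-D3(BJ)/def2-SVP. The opposite pairing uses the HOMO of partner B at -7.6 eV at B3LYP-D3(BJ)/def2-SVP and the LUMO of partner A at -0.4 eV at B3LYP-D3(BJ)/def2-SVP. The gap from the HOMO of partner A to the LUMO of partner B at B3LYP-D3(BJ)/def2-SVP, 5.2 eV, is smaller than the gap from the HOMO of partner B to the LUMO of partner A at B3LYP-D3(BJ)/def2-SVP, 7.2 eV. Across the step the calculation gives a -14.0 kcal/mol reaction energy at ωB97M-V/def2-TZVP//B3LYP-D3(BJ)/def2-SVP in the gas phase, in free energy (low modes after Grimme, 1 M), between the separate, relaxed molecules of the two sides. The climb on the way there comes out as a 36.4 kcal/mol barrier at ωB97M-V/def2-TZVP//B3LYP-D3(BJ)/def2-SVP in the gas phase, in free energy (low modes after Grimme, 1 M), above the separated molecules. The blind forecast of 37.0 kcal/mol for the barrier in free energy (low modes after Grimme, 1 M) above the separated molecules at ωB97M-V/def2-TZVP//B3LYP-D3(BJ)/def2-SVP in the gas phase was 0.6 kcal/mol too high, which counts as a hit.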